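`O=C(C(F)(F)F)[C@H:4]1[CH:9]=[CH:8][CH2:3][O:1][S@:2]1=O`

The reactant is a six-membered ring holding one sulfur, one oxygen and four carbons. Read it from C4: this carbon is bonded to S2 and to C9, carries one hydrogen and bears a ketone carbonyl group outside the ring, and the carbonyl carbon also carries a trifluoromethyl group. S2 holds a doubly bonded oxygen outside the ring and is bonded to O1 within it. O1 is bonded to C3, a methylene carbon, and C3 is joined to C8. C8 and C9 are the two carbons of the ring's double bond, so C9 stands next to C4 and C8 next to C3. With these labels, the step is drawn as `O=C(C(F)(F)F)[C@H:4]1[CH:9]=[CH:8][CH2:3][O:1][S@:2]1=O>>O=C(C(F)(F)F)/[CH:4]=[CH:9]/[CH:8]=[CH2:3].O=[S:2]=[O:1]`.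

The step drawn here, read from left to right, is a retro-hetero-Diels-Alder loss of sulfur dioxide from a sultine to a diene.

Compare the two sides of the drawing. C4-S2 and C3-O1 break. C4-C9 rises to a double bond, and C8-C3 rises to a double bond, while C9-C8 drops to a single bond. O1-S2 rises to a double bond, and S2 departs with its two oxygens as sulfur dioxide. The ketone group stays on C4, which becomes one end of the diene; C3 becomes the other end, a methylene end.

Now the path. Energies are given in electronic energy at B3LYP-D3(BJ)/def2-SVP in the gas phase, unless something else is named, and a barrier is counted from the minimum at the reactant end of the path. By bond order is meant the Wiberg bond order in the IAO basis. The path runs in one stage. The atoms to look at are C4 and S2, then C3 and O1. At 25% of the stretch of the path in which the bonds change the electronic energy at B3LYP-D3(BJ)/def2-SVP in the gas phase is 4.0 kcal/mol above the minimum at the reactant end of the path, with C4-S2 at 2.05 Å (bond order 0.63), C3-O1 at 1.46 Å (0.89).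

Where on the path does the transition state lie? The transition state comes at 61% of the stretch of the path in which the bonds change. The reacting atoms there form a ring of six atoms, and the shape is endo and s-cis, with the oxygen of the carbonyl group on C4 on the same side of that group's bond to C4 as the forming double bond C4-C9.

How far have C4-S2 and C3-O1 changed at the transition state? The two breaking bonds have made 56% of their change in bond order at the transition state, on average: by that measure (under 40% early, over 60% late) it is central; where it lies on the way, in per cent of the stretch, is another measure.

How high does the transition state stand? The climb comes out as a barrier of 14.5 kcal/mol in electronic energy above the minimum at the reactant end of the path at B3LYP-D3(BJ)/def2-SVP in the gas phase. Beside it stands a barrier of 20.0 kcal/mol in electronic energy above the minimum at the reactant end of the path at ωB97M-V/def2-TZVP//B3LYP-D3(BJ)/def2-SVP in the gas phase.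

Beyond the transition state, the atoms to look at are again C4 and S2, then C3 and O1. At 99% of the stretch of the path in which the bonds change the electronic energy at B3LYP-D3(BJ)/def2-SVP in the gas phase is 5.2 kcal/mol above the minimum at the reactant end of the path, with C4-S2 at 2.78 Å (bond order 0.07), C3-O1 at 2.59 Å (0.05). The point at 99% of that stretch is not the path's end: its energy stands 2.6 kcal/mol above the minimum at the product end of the path. For the whole step the calculation finds a reaction energy in electronic energy between the minima at the two ends of the path at B3LYP-D3(BJ)/def2-SVP in the gas phase that comes to 2.6 kcal/mol. Oxidised sulfur needs a larger basis than def2-SVP. With the geometries unchanged, a better level, ωB97M-V/def2-TZVP, gives this step a reaction energy of -0.4 kcal/mol. In electronic energy the step then lies too near zero to be called uphill or downhill.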